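`C[C:3]#[N+:1][S-:7].C[C:6](C)=[CH:2]c1ccoc1>>C[C:3]1=[N:1][S:7][C:6](C)(C)[C@H:2]1c1ccoc1`

`FC(F)[C:3]#[N+:1][S-:7].C[C:6](C)=[CH:2]c1ccoc1>>C[C:6]1(C)[S:7][N:1]=[C:3](C(F)F)[C@H:2]1c1ccoc1`

The pair shown is made of two reactions of a single class: from left to right as drawn, a 1,3-dipolar cycloaddition of a nitrile sulfide to an alkene each time.

Single change between the two: the group on C3 is methyl in the methyl member and difluoromethyl in the difluoromethyl member. Nothing else differs in the drawings except the products' handedness at C2, which is arbitrary since each reaction gives both enantiomers, so these notes cover both at once.

Left-hand side, two molecules. One is the nitrile sulfide, the chain C3, N1, S7, with a triple bond between C3 and N1, a formal plus on N1 and a formal minus on S7. The other is the alkene, with a double bond between C2 and C6; C6 carries two methyl groups, and C2 carries a hydrogen and a furan ring, attached through a ring carbon that is not next to the ring oxygen.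

Right-hand side, one molecule with a five-membered ring. Going round it: C3, N1, S7, C6, C2, back to C3. New on this side are C3-C2 and S7-C6: two bonds form, and none is drawn as broken. C3-N1 drops to a double bond, C2-C6 drops to a single bond, and the formal charges on N1 and S7 are gone.

The changed group sits directly on C3 on both sides, an atom whose bonds change. On the right, C3 is a ring atom between N1 and C2, with the group outside the ring. The two fluorines of the difluoromethyl member sit on the group's own carbon, one bond away from C3.

Structures are not part of the comparison: reactants and products are the gas-phase ones in both media; which member has the lower, that is the more negative, reaction energy is said only for differences above 1.0 kcal/mol; neither the kind of energy nor the level changes: each number is an electronic reaction energy at B3LYP-D3(BJ)/def2-SVP; both reaction energies are defined alike: the difference between the separate, relaxed molecules of the two sides, with the left-hand side subtracted.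

For the reaction energy in the gas phase the calculation returns -41.0 kcal/mol for the methyl member and -50.7 kcal/mol for the difluoromethyl member; the two differ by 9.7 kcal/mol, with the difluoromethyl member the lower.

In a conductor-like polarizable continuum model of acetonitrile, -37.1 kcal/mol is computed as the reaction energy of the methyl member, -49.5 kcal/mol as that of the difluoromethyl member; the difference comes to 12.4 kcal/mol, and the lower value belongs to the difluoromethyl member.

Subtracting the methyl member's reaction energy from the difluoromethyl member's gives the energy of a formal exchange: the difluoromethyl member's reaction forwards, the methyl member's backwards.

The step from the gas phase to the conductor-like model of acetonitrile changes the reaction energy of the methyl member by +3.9 kcal/mol and that of the difluoromethyl member by +1.2 kcal/mol; the difference between the two changes by 2.7 kcal/mol, from -9.7 kcal/mol to -12.4 kcal/mol.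

The count for this class covers 1,131 pairs built from 621 reactions: a reaction energy shifts by 2.7 kcal/mol in the median, a difference by 0.8 kcal/mol (sizes only); eight in ten differences change by 1.6 kcal/mol at most; 879 pairs can be ranked in the gas phase, and in the conductor-like model of acetonitrile the ranking is unchanged in 811, reversed in 2 and lost, as too close, in 66; this pair was itself counted.

For one more pair from the class, the difference in the gas phase serves as the estimate in the conductor-like model of acetonitrile, to within 1.6 kcal/mol eight times out of ten; the ranking is kept in 811 of 879 ranked pairs; for a single reaction energy the median shift is 2.7 kcal/mol, two times the difference's 0.8 kcal/mol or more; the 1.6 kcal/mol reflects how the differences scatter, not how accurate the continuum model is.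

This pair: a change of 2.7 kcal/mol in the difference, outside the 1.6 kcal/mol that covers eight pairs in ten; the difluoromethyl member stays the lower member, in the gas phase and in the conductor-like model of acetonitrile.

How often such an estimate holds was counted on some computed cases of the class; for further cases it may hold less often.

The gas-phase reaction energies are better taken from ωB97M-V/def2-TZVP, which on the same geometries gives -49.3 kcal/mol for the methyl member and -59.7 kcal/mol for the difluoromethyl member.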